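What can be read off the drawing before any energy is known? In `C[Si](C)(C)[N:4]=[N+:7]=[N-:1]` the nitrogen N4 carries a trimethylsilyl group, N7 sits in the middle of the chain and N1 is its free end. In `CO[CH:5]=[CH2:9]` the carbon C5 bears a methoxy group and C9 is a plain methylene end. The product `CO[C@@H:5]1[N:4]([Si](C)(C)C)[N:7]=[N:1][CH2:9]1` is a ring. N4-C5 forms and N1-C9 forms, and C5-C9 and N4-N7 each drop to a single bond.

How high would one place the saddle point from that alone? The forecaster reasoned that the methoxy group would push electron density into the alkene toward C9. It reasoned that the empty orbital of the azide would weigh on N1, so the drawn pairing should suit both partners. The forecaster thought that bending the azide and distorting the alkene would cost energy, and that the methoxy group should take some of that cost away. For the reaction energy, the forecaster argued that trading two pi bonds for two sigma bonds should release energy.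

Which convention applies to the energies? Here barriers are counted from the separated molecules; unless something else is named they are given in electronic energy, in the gas phase, at ωB97M-V/def2-TZVP//B3LYP-D3(BJ)/def2-SVP. At the saddle point, where the reacting atoms form a ring of five, the calculation finds a barrier of 23.6 kcal/mol in electronic energy above the separated molecules at ωB97M-V/def2-TZVP//B3LYP-D3(BJ)/def2-SVP in the gas phase. The blind forecast of 18.0 kcal/mol for the barrier in electronic energy above the separated molecules at ωB97M-V/def2-TZVP//B3LYP-D3(BJ)/def2-SVP in the gas phase came out 5.6 kcal/mol too low. On the product side, the blind forecast of -30.0 kcal/mol for the reaction energy in electronic energy between the separate, relaxed molecules of the two sides at ωB97M-V/def2-TZVP//B3LYP-D3(BJ)/def2-SVP in the gas phase came out 4.2 kcal/mol too low.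

What does the same saddle point give in other kinds of energy? As to zero-point energy, going from electronic energy to electronic energy with zero-point energy at B3LYP-D3(BJ)/def2-SVP in the gas phase moves the barrier, counted from the separated molecules, by 0.9 kcal/mol, which counts as about the same. The enthalpy of activation is the enthalpy of the transition state minus that of the starting molecules, thermal energy of motion included. For it, going from electronic energy to enthalpy at B3LYP-D3(BJ)/def2-SVP in the gas phase moves the barrier, counted from the separated molecules, by 0.3 kcal/mol, which counts as about the same. Next comes free energy: going from electronic energy to free energy (harmonic, 1 atm) at B3LYP-D3(BJ)/def2-SVP in the gas phase raises the barrier, counted from the separated molecules, by 14.1 kcal/mol. With the low modes treated otherwise, going from electronic energy to free energy (low modes after Grimme, 1 atm) at B3LYP-D3(BJ)/def2-SVP in the gas phase raises the barrier, counted from the separated molecules, by 14.4 kcal/mol. Changing the standard state as well leaves a barrier of 36.1 kcal/mol in free energy (low modes after Grimme, 1 M) above the separated molecules at ωB97M-V/def2-TZVP//B3LYP-D3(BJ)/def2-SVP in the gas phase.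

What do other levels say of the same geometries? Side by side, with the saddle point and the minima on both sides kept as optimised at B3LYP-D3(BJ)/def2-SVP, the barrier in electronic energy above the separated molecules in the gas phase comes to 17.1 kcal/mol at B3LYP-D3(BJ)/def2-SVP, 21.7 kcal/mol at B3LYP-D3(BJ)/def2-TZVP, 21.3 kcal/mol at ωB97X-D/def2-SVP, 25.8 kcal/mol at ωB97X-D/def2-TZVP and 23.6 kcal/mol at ωB97M-V/def2-TZVP.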